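Bonds to make and break in `CO/[CH:5]=[CH:4]/[C:2](F)=[CH:1]\[CH3:6]>>CO[CH2:5]/[CH:4]=[C:2](/F)[CH:1]=[CH2:6]`: H6-C5 forms and H6-C6 breaks, so the hydrogen H6 leaves the methyl carbon C6 and ends up on C5, the carbon that carries the methoxy group. The chain between them runs C6, C1, C2, C4, C5, with the fluorine on C2. C1-C2 drops to a single bond and C4-C5 drops to a single bond, while C6-C1 rises to a double bond and C2-C4 rises to a double bond. The step drawn here, read from left to right, is a [1,5]-sigmatropic hydrogen shift.

The saddle point and the minima on both sides were optimised at B3LYP-D3(BJ)/def2-SVP in the gas phase, and every other level below is a single point on those geometries. How high does the saddle point stand above the reactant? What separates reactant and product in energy? And what do the other levels give for these two quantities on the same structures?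

A convention for these notes: what follows is electronic energy at B3LYP-D3(BJ)/def2-SVP in the gas phase, with each barrier counted from the reactant at its lowest located minimum, wherever nothing else is named. The calculation gives a barrier of 41.7 kcal/mol above the reactant at its lowest located minimum, in electronic energy at B3LYP-D3(BJ)/def2-SVP in the gas phase. The step as drawn comes with a 9.1 kcal/mol reaction energy between the reactant and the product, each at its lowest located minimum, in electronic energy at B3LYP-D3(BJ)/def2-SVP in the gas phase. These two numbers are my reference for every shift below.

First only the basis set changes: B3LYP-D3(BJ)/6-31G(d) keeps the functional of the geometry's level. The saddle point comes out with a barrier of 42.8 kcal/mol above the reactant at its lowest located minimum, in electronic energy at B3LYP-D3(BJ)/6-31G(d)//B3LYP-D3(BJ)/def2-SVP in the gas phase. For the two ends of the step there is an 8.7 kcal/mol reaction energy between the reactant and the product, each at its lowest located minimum, in electronic energy at B3LYP-D3(BJ)/6-31G(d)//B3LYP-D3(BJ)/def2-SVP in the gas phase. Set against B3LYP-D3(BJ)/def2-SVP, B3LYP-D3(BJ)/6-31G(d)//B3LYP-D3(BJ)/def2-SVP raises the barrier, counted from the reactant at its lowest located minimum, by 1.1 kcal/mol; both barriers are in electronic energy in the gas phase.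

Now functional and basis set change at once, with M06-2X/6-311+G(d,p) as the next single point on the same structures. What does the saddle point cost now? The answer is a barrier of 44.2 kcal/mol above the reactant at its lowest located minimum, in electronic energy at M06-2X/6-311+G(d,p)//B3LYP-D3(BJ)/def2-SVP in the gas phase. Reactant and product come with an 8.1 kcal/mol reaction energy between the reactant and the product, each at its lowest located minimum, in electronic energy at M06-2X/6-311+G(d,p)//B3LYP-D3(BJ)/def2-SVP in the gas phase. Set against B3LYP-D3(BJ)/def2-SVP, M06-2X/6-311+G(d,p)//B3LYP-D3(BJ)/def2-SVP raises the barrier, counted from the reactant at its lowest located minimum, by 2.5 kcal/mol; both barriers are in electronic energy in the gas phase.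

ωB97X-D/6-311+G(d,p) shares that basis set and brings in another functional. Its result for the saddle point is a barrier of 43.5 kcal/mol above the reactant at its lowest located minimum, in electronic energy at ωB97X-D/6-311+G(d,p)//B3LYP-D3(BJ)/def2-SVP in the gas phase. For the two ends, the result is an 8.5 kcal/mol reaction energy between the reactant and the product, each at its lowest located minimum, in electronic energy at ωB97X-D/6-311+G(d,p)//B3LYP-D3(BJ)/def2-SVP in the gas phase. Set against B3LYP-D3(BJ)/def2-SVP, ωB97X-D/6-311+G(d,p)//B3LYP-D3(BJ)/def2-SVP raises the barrier, counted from the reactant at its lowest located minimum, by 1.8 kcal/mol; both barriers are in electronic energy in the gas phase.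

Then ωB97X-D/def2-TZVP keeps that functional and swaps the basis set once more. On the same saddle point this single point yields a barrier of 44.0 kcal/mol above the reactant at its lowest located minimum, in electronic energy at ωB97X-D/def2-TZVP//B3LYP-D3(BJ)/def2-SVP in the gas phase. The step as drawn now has a 9.2 kcal/mol reaction energy between the reactant and the product, each at its lowest located minimum, in electronic energy at ωB97X-D/def2-TZVP//B3LYP-D3(BJ)/def2-SVP in the gas phase. Set against B3LYP-D3(BJ)/def2-SVP, ωB97X-D/def2-TZVP//B3LYP-D3(BJ)/def2-SVP raises the barrier, counted from the reactant at its lowest located minimum, by 2.3 kcal/mol; both barriers are in electronic energy in the gas phase.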